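`CC(=O)[C:2](C)=[N+:4]=[N-:8].c1coc([C:7]#[CH:1])c1`

The diazo carbon C2 of `CC(=O)[C:2](C)=[N+:4]=[N-:8]` carries a methyl group and an acetyl group beside the two nitrogens N4 and N8, and the alkyne `c1coc([C:7]#[CH:1])c1` has a hydrogen on its end carbon C1 and a furan ring on C7. The reaction as drawn is `CC(=O)[C:2](C)=[N+:4]=[N-:8].c1coc([C:7]#[CH:1])c1>>CC(=O)[C@@:2]1(C)[N:4]=[N:8][C:7](c2ccco2)=[CH:1]1`. The step drawn here, read from left to right, is a 1,3-dipolar cycloaddition of a diazo compound to an alkyne. C2-C1 and N8-C7 form, and a five-membered ring of C2, N4, N8, C7 and C1 closes. C2-N4 drops to a single bond, and the triple bond C1-C7 drops to a double bond. C2 ends with four single bonds, to N4, C1, the methyl group and the acetyl group.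

From the structures one would expect the acetyl group on C2 to conjugate with the diazo group and stabilise the dipole. That should leave this diazo compound less reactive than a simple one and raise the barrier. Part of this conjugation should be lost in the transition state as C2 pyramidalizes. The forecaster expected the furan ring to give some help to the bond forming at C7. The two substituents on C2 were expected to add to the barrier as they meet the alkyne. The forecaster reasoned that two new sigma bonds would replace two pi bonds, so the step should be strongly downhill. The forecaster thought that the lost conjugation and the new quaternary carbon at C2 would temper this.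

For the numbers, the level is ωB97M-V/def2-TZVP//B3LYP-D3(BJ)/def2-SVP in the gas phase, the energies are given in electronic energy and a barrier is counted from the separated molecules, unless something else is named. The calculation finds a 14.1 kcal/mol barrier in electronic energy above the separated molecules at ωB97M-V/def2-TZVP//B3LYP-D3(BJ)/def2-SVP in the gas phase. The height of the climb: the blind forecast of 20.0 kcal/mol for the barrier in electronic energy above the separated molecules at ωB97M-V/def2-TZVP//B3LYP-D3(BJ)/def2-SVP in the gas phase was 5.9 kcal/mol too high. Zero-point energy brings a 14.9 kcal/mol barrier in electronic energy with zero-point energy above the separated molecules at ωB97M-V/def2-TZVP//B3LYP-D3(BJ)/def2-SVP in the gas phase. Enthalpy gives a 14.5 kcal/mol barrier in enthalpy above the separated molecules at ωB97M-V/def2-TZVP//B3LYP-D3(BJ)/def2-SVP in the gas phase.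

The free energy of activation is the free-energy difference between the transition state and the separated reactants, the quantity that enters the rate of a step. The harmonic treatment yields a 27.9 kcal/mol barrier in free energy (harmonic, 1 atm) above the separated molecules at ωB97M-V/def2-TZVP//B3LYP-D3(BJ)/def2-SVP in the gas phase. Handling the low modes after Grimme yields a 28.6 kcal/mol barrier in free energy (low modes after Grimme, 1 atm) above the separated molecules at ωB97M-V/def2-TZVP//B3LYP-D3(BJ)/def2-SVP in the gas phase. A change of standard state then gives a 26.7 kcal/mol barrier in free energy (low modes after Grimme, 1 M) above the separated molecules at ωB97M-V/def2-TZVP//B3LYP-D3(BJ)/def2-SVP in the gas phase. Its harmonic counterpart is a 26.0 kcal/mol barrier in free energy (harmonic, 1 M) above the separated molecules at ωB97M-V/def2-TZVP//B3LYP-D3(BJ)/def2-SVP in the gas phase.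

The step ends with a reaction energy that comes to -42.2 kcal/mol in electronic energy between the minima at the two ends of the path at B3LYP-D3(BJ)/def2-SVP in the gas phase. Next comes a reaction energy that comes to -47.6 kcal/mol in electronic energy between the minima at the two ends of the path at ωB97M-V/def2-TZVP//B3LYP-D3(BJ)/def2-SVP in the gas phase. The calculation also has a reaction energy that comes to -52.5 kcal/mol in electronic energy between the separate, relaxed molecules of the two sides at ωB97M-V/def2-TZVP//B3LYP-D3(BJ)/def2-SVP in the gas phase. The blind forecast of -38.0 kcal/mol for the reaction energy in electronic energy between the separate, relaxed molecules of the two sides at ωB97M-V/def2-TZVP//B3LYP-D3(BJ)/def2-SVP in the gas phase was 14.5 kcal/mol too high.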